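As drawn, the diene `CC(=O)O[C:1]([CH:7]=[CH2:9])=[CH2:5]` carries an acetoxy group on C1, an inner carbon of the four-carbon chain that runs from C5 through C1 and C7 to C9. Both ends, C5 and C9, are methylene groups. The second molecule, `O=C1OC[CH:3]=[CH:8]1`, is a five-membered unsaturated lactone. C8 of its ring alkene is bonded to the lactone carbonyl carbon, and C3 is bonded to the ring methylene that leads on to the ring oxygen. The product `CC(=O)O[C:1]1=[CH:7][CH2:9][C@@H:3]2COC(=O)[C@@H:8]2[CH2:5]1` requires two new bonds: C9-C3 forms and C5-C8 forms. Within the diene, C9-C7 drops to a single bond, C1-C5 drops to a single bond, and C7-C1 rises to a double bond. In the lactone, C3-C8 drops to a single bond. The reacting atoms form a ring of six atoms at the transition state, which is endo.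

The forecaster reasoned that the oxygen substituent would raise the highest occupied level of the diene and that the lactone carbonyl would lower the lowest empty level of the alkene. It reasoned that the barrier should therefore lie below that of the unsubstituted parent cycloaddition. The forecaster argued that a single carbonyl group on the alkene, and the need for the diene to fold into its reactive shape, should keep the barrier from sinking further. For the reaction energy, the forecaster expected a strong release from trading two pi bonds for two sigma bonds, with the enol ester conjugation expected to be retained.

A convention is needed for what comes next: what follows is electronic energy at ωB97M-V/def2-TZVP on geometries from B3LYP-D3(BJ)/def2-SVP in the gas phase wherever nothing else is named, with each barrier counted from the separated molecules. For this saddle point the calculation gives a 19.5 kcal/mol barrier in electronic energy above the separated molecules at ωB97M-V/def2-TZVP//B3LYP-D3(BJ)/def2-SVP in the gas phase. On the height of the step, the blind forecast of 21.0 kcal/mol for the barrier in electronic energy above the separated molecules at ωB97M-V/def2-TZVP//B3LYP-D3(BJ)/def2-SVP in the gas phase was 1.5 kcal/mol too high, which counts as a hit. The energy balance across the step is a reaction energy in electronic energy between the separate, relaxed molecules of the two sides at ωB97M-V/def2-TZVP//B3LYP-D3(BJ)/def2-SVP in the gas phase that comes to -46.3 kcal/mol. The blind forecast of -38.0 kcal/mol for the reaction energy in electronic energy between the separate, relaxed molecules of the two sides at ωB97M-V/def2-TZVP//B3LYP-D3(BJ)/def2-SVP in the gas phase was 8.3 kcal/mol too high.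

The starting point of the count is the next variable. The same saddle point corresponds to a 25.7 kcal/mol barrier in electronic energy above the complex of the two partners at ωB97M-V/def2-TZVP//B3LYP-D3(BJ)/def2-SVP in the gas phase. At the level of the geometries, counted from the complex of the two partners the barrier in electronic energy at B3LYP-D3(BJ)/def2-SVP in the gas phase is 8.2 kcal/mol higher than counted from the separated molecules. The depth of the complex is no sharp number here: in a double-zeta basis close partners borrow each other's basis functions, and that lowers both the complex and the transition state by a few kcal/mol against the separated molecules.

With the geometries kept fixed, the barrier in electronic energy above the separated molecules in the gas phase, always with the saddle point and the minima on both sides as optimised at B3LYP-D3(BJ)/def2-SVP, comes to 11.6 kcal/mol at B3LYP-D3(BJ)/def2-SVP, 17.2 kcal/mol at B3LYP-D3(BJ)/def2-TZVP, 10.4 kcal/mol at PBE0-D3(BJ)/def2-SVP, 19.3 kcal/mol at ωB97X-D/6-311+G(d,p) and 19.5 kcal/mol at ωB97M-V/def2-TZVP. The continuum media come last: going from the gas phase to the SMD (solvation model based on density) continuum model of toluene at B3LYP-D3(BJ)/def2-SVP, in electronic energy, raises the barrier, counted from the separated molecules, by 1.6 kcal/mol, and going from the gas phase to the SMD (solvation model based on density) continuum model of acetonitrile at B3LYP-D3(BJ)/def2-SVP, in electronic energy, raises the barrier, counted from the separated molecules, by 2.1 kcal/mol.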